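Start with what sits on the reacting atoms. In `c1coc([C:4]([CH:3]=[CH2:1])=[O:5])c1` a vinyl group, C1 and C3, is joined to the carbonyl carbon C4, which carries O5 and a furan ring. The four atoms C1, C3, C4 and O5 make up an enone unit with an unsubstituted methylene end at C1. The partner `C1C[CH:7]=[CH:2]O1` is a five-membered cyclic enol ether: C2 is bonded directly to the ring oxygen, and C7 is bonded to a ring methylene group.

The product `c1coc([C:4]2=[CH:3][CH2:1][C@@H:2]3OCC[C@@H:7]3[O:5]2)c1` tells which bonds must change. C1-C2 forms and O5-C7 forms, so a new ring containing oxygen is fused onto the old five-membered one. In the drawn structures C1-C3 drops to a single bond, C3-C4 rises to a double bond, C4-O5 drops to a single bond and C2-C7 drops to a single bond. The furan ring stays on C4 and is untouched. At the saddle point the reacting atoms form a ring of six atoms, and the approach is endo.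

How high is the barrier for this step, and what does the ring closure give back? How does the answer depend on the level chosen for the energy? A convention is needed before any value: barriers are counted from the separated molecules; unless something else is named they are given in electronic energy, in the gas phase, at B3LYP-D3(BJ)/def2-SVP. All stationary points were optimised at that level, and every other level is a single point on those structures.

For the geometry's own level the calculation finds a barrier of 18.3 kcal/mol in electronic energy above the separated molecules at B3LYP-D3(BJ)/def2-SVP in the gas phase. The product side comes with a reaction energy of -29.7 kcal/mol in electronic energy between the separate, relaxed molecules of the two sides at B3LYP-D3(BJ)/def2-SVP in the gas phase.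

Now the same functional name with another basis set. Here the result is a barrier of 17.8 kcal/mol in electronic energy above the separated molecules at B3LYP-D3(BJ)/6-31G(d)//B3LYP-D3(BJ)/def2-SVP in the gas phase. As for the difference, set against B3LYP-D3(BJ)/def2-SVP, B3LYP-D3(BJ)/6-31G(d)//B3LYP-D3(BJ)/def2-SVP moves the barrier, counted from the separated molecules, by 0.5 kcal/mol, which counts as about the same, both in electronic energy in the gas phase.

Next in line, the computed value is a barrier of 19.7 kcal/mol in electronic energy above the separated molecules at PBE0-D3(BJ)/def2-TZVP//B3LYP-D3(BJ)/def2-SVP in the gas phase. In this case, set against B3LYP-D3(BJ)/def2-SVP, PBE0-D3(BJ)/def2-TZVP//B3LYP-D3(BJ)/def2-SVP raises the barrier, counted from the separated molecules, by 1.3 kcal/mol, both in electronic energy in the gas phase.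

Then come the two levels that share a name and differ in basis set. Set against B3LYP-D3(BJ)/def2-SVP, ωB97X-D/def2-SVP//B3LYP-D3(BJ)/def2-SVP raises the barrier, counted from the separated molecules, by 4.5 kcal/mol, both in electronic energy in the gas phase. Set against B3LYP-D3(BJ)/def2-SVP, ωB97X-D/6-311+G(d,p)//B3LYP-D3(BJ)/def2-SVP raises the barrier, counted from the separated molecules, by 6.5 kcal/mol, both in electronic energy in the gas phase.

The remaining level yields a barrier of 25.4 kcal/mol in electronic energy above the separated molecules at ωB97M-V/def2-TZVP//B3LYP-D3(BJ)/def2-SVP in the gas phase. Set against B3LYP-D3(BJ)/def2-SVP, ωB97M-V/def2-TZVP//B3LYP-D3(BJ)/def2-SVP raises the barrier, counted from the separated molecules, by 7.0 kcal/mol, both in electronic energy in the gas phase. For the ring closure itself this level has a reaction energy of -29.6 kcal/mol in electronic energy between the separate, relaxed molecules of the two sides at ωB97M-V/def2-TZVP//B3LYP-D3(BJ)/def2-SVP in the gas phase.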